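Look at what sits on the reacting atoms in this drawing: `CC[N+:6]([B-:8](Cl)(Cl)[CH2:3][CH:1]=[CH2:7])=[CH2:9]>>CC[N:6]([B:8](Cl)Cl)[CH2:9][CH2:7][CH:1]=[CH2:3]`. As drawn, from left to right, this step is a transfer of the allyl group from boron to the imine carbon within the adduct of an allylborane with an imine, over a ring of six, giving an aminoborane. What does B8 carry? Two chlorines, the allyl carbon C3 and N6, with a formal minus charge on boron. And N6? An ethyl group, B8 and a double bond to the methylene carbon C9, with a formal plus charge. From C3 the allyl group runs on to C1, which has a double bond to its methylene end, C7. Which bonds change? C7-C9 forms and C3-B8 breaks. C1-C3 rises to a double bond, C7-C1 drops to a single bond, and N6-C9 drops to a single bond as well. At the saddle point, B8, C3, C1, C7, C9 and N6 form a ring of six atoms, a chair. What is new in the product, `[CH2:3]=[CH:1][CH2:7][CH2:9][N:6](CC)[B:8](Cl)Cl`? A chain of four carbons stands on N6, running from C9 through C7 and C1 to C3 and ending in a terminal double bond; B8 bears the two chlorines and N6, and neither B8 nor N6 has a formal charge. Barriers from the reactant at its lowest located minimum, in electronic energy, in the gas phase, on geometries optimised at B3LYP-D3(BJ)/def2-SVP. Between M06-2X/def2-TZVP and ωB97M-V/def2-TZVP this step's barrier moves by +0.5 kcal/mol: from 8.8 kcal/mol to 9.3 kcal/mol. For that change the class's median is +0.9 kcal/mol over 192 steps computed alike; eight of ten lie between +0.5 kcal/mol and +1.2 kcal/mol; this step lies at the lower edge of that span. Take the barrier at M06-2X/def2-TZVP of a next step computed alike and add the median of its class; the barrier at ωB97M-V/def2-TZVP should lie within 0.4 kcal/mol of that: eight of ten or more of the counted steps lay inside. Taken as it is, this step's barrier at M06-2X/def2-TZVP misses the one at ωB97M-V/def2-TZVP by 0.5 kcal/mol; after the median is added the sum, 9.7 kcal/mol, stands 0.4 kcal/mol away, within the allowance. This step does not belong to the 192 steps counted.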